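Student: When the azide adds across the ring double bond, what happens along the path, and how high is the top?

Tutor: Let us begin at the reactant end, where the two molecules are still exactly as drawn. One is the aryl azide `O=[N+]([O-])c1ccc([N:9]=[N+:7]=[N-:4])cc1`. It holds a chain of three nitrogen atoms. N9 is bonded to the benzene ring and to N7. N7 is the central atom of the chain and carries the formal positive charge. N4 is bonded to N7 alone and carries the formal negative charge. A nitro group stands at the opposite position of the benzene ring. The other molecule is cyclopropene, `C1[CH:2]=[CH:5]1`, a ring of three carbon atoms in which C2 and C5 share the double bond.

Now look at the product, `O=[N+]([O-])c1ccc([N:9]2[N:7]=[N:4][C@H:5]3C[C@@H:2]23)cc1`. N9 is joined to C2 and N4 is joined to C5, so two bonds form: N9-C2 is a new bond, and N4-C5 is a new bond. C2-C5 and N9-N7 each drop to a single bond, and the formal charges of the azide are gone. The product holds a new ring made of N9, N7, N4, C5 and C2, and this ring shares the edge between the two carbon atoms with the three-membered ring. At the transition state the reacting atoms form a ring of five atoms.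

That leaves several questions which the drawings cannot settle. Where on the path does the transition state lie? Do the bonds change in one go or in separate phases? How high is the barrier?

Two conventions are needed. On the energies: energies are given in electronic energy at B3LYP-D3(BJ)/def2-SVP in the gas phase, unless something else is named, and a barrier is counted from the complex of the two partners. On the bonds: by bond order is meant the Wiberg bond order in the IAO basis.

Take the position of the top to start with. According to the calculation, the transition state lies at 32% of the stretch of the path in which the bonds change. Judged by how far the bond changes have come, the transition state is early. As for the way the changes are spread out, along the path the bonds change in one stage.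

Next, the height. The optimised saddle point stands for a barrier in electronic energy above the complex of the two partners at B3LYP-D3(BJ)/def2-SVP in the gas phase that comes to 12.9 kcal/mol. Energies recomputed on the same geometry yield a barrier in electronic energy above the complex of the two partners at ωB97M-V/def2-TZVP//B3LYP-D3(BJ)/def2-SVP in the gas phase that comes to 17.4 kcal/mol.

Now walk past the top and watch the two gaps between nitrogen and carbon, which are what to look at in the molecule there. The computed path shows that at 52% of the stretch of the path in which the bonds change the electronic energy at B3LYP-D3(BJ)/def2-SVP in the gas phase is 7.9 kcal/mol above the complex of the two partners, with N9-C2 at 2.10 Å (bond order 0.46), N4-C5 at 1.95 Å (0.56).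

You may also ask where each new bond passes the middle of its own change. For one of them, N9-C2 reaches half of its change at 55% of the stretch of the path in which the bonds change. For the other, N4-C5 reaches half of its change at 49% of that stretch.

What remains is the product end of the stretch. Look once again at the same two contacts, now as edges of the closed five-membered ring, and at the energy relative to the starting complex. In the calculation, at 97% of the stretch of the path in which the bonds change the electronic energy at B3LYP-D3(BJ)/def2-SVP in the gas phase is 36.2 kcal/mol below the complex of the two partners, with N9-C2 at 1.59 Å (bond order 0.92), N4-C5 at 1.48 Å (1.00).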